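This case begins with what a forecaster could see and what it could not. It was shown the two structures, the bonds that change, the level, the medium and the questions asked, and it saw no number of the calculation. The step as drawn is `COC(=O)C[N+:8](=[CH2:3])[O-:9].c1cc([C:2]#[CH:7])ccn1>>COC(=O)C[N:8]1[CH2:3][C:2](c2ccncc2)=[CH:7][O:9]1`. The step drawn here, read from left to right, is a 1,3-dipolar cycloaddition of a nitrone to an alkyne. Partner A is `[CH2:3]=[N+:8]([O-:9])CC(=O)OC`, which bears C3, N8 and O9, and partner B is `[CH:7]#[C:2]c1ccncc1`, which bears C2 and C7.

The drawing alone gives a good deal. In partner A, the methylene end C3 is doubly bonded to N8, which has a formal positive charge. N8 also bears O9, with a formal negative charge, and a methylene group attached to the methyl ester. In partner B, C2 bears the pyridine ring, and C7 is the terminal carbon of the triple bond and carries a hydrogen. Two bonds form, C3-C2 and O9-C7. The product ring holds five atoms: N8, C3, C2, C7 and O9. In that ring, C3-N8 drops to a single bond and C2-C7 drops to a double bond.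

The forecaster reasoned that partner B would be linear and stiff, and that bending its substituents toward the ring would cost distortion energy. It reasoned that the lost freedom of translation and rotation would add to the free energy barrier. The forecaster inferred a value for the barrier above the complex from these two costs. For the geometry, the forecaster expected O9 and C7 to make the main orbital contact, and it thought that O9-C7 should be somewhat more developed than C3-C2. It also reasoned, mistakenly, that the intrinsically longer carbon-carbon distance would partly compensate, when it would in fact add to the difference in length, and so it thought that the two forming bonds should end up fairly similar, with C3-C2 a little longer. The forecaster pictured a triple bond only partly bent and two forming bonds at a middling stage, and it concluded that the transition state would be central.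

The calculated path comes next. Unless the sentence names something else, read every energy as free energy (harmonic, 1 atm) at ωB97X-D/def2-TZVP on geometries from B3LYP-D3(BJ)/def2-SVP in the gas phase and every barrier as measured from the complex of the two partners. For the energy spent in reshaping each partner, the electronic distortion energy of partner B at B3LYP-D3(BJ)/def2-SVP in the gas phase, 10.1 kcal/mol, is smaller than that of partner A, 12.7 kcal/mol. With the attraction between the reshaped partners included, the 12.7 kcal/mol of electronic energy to distort partner A, the 10.1 kcal/mol of electronic energy to distort partner B and the electronic interaction energy of -18.9 kcal/mol between them add up to the barrier of 3.9 kcal/mol in electronic energy above the separated molecules at B3LYP-D3(BJ)/def2-SVP in the gas phase. For the step as a whole, the calculation arrives at a barrier of 21.4 kcal/mol in free energy (harmonic, 1 atm) above the complex of the two partners at ωB97X-D/def2-TZVP//B3LYP-D3(BJ)/def2-SVP in the gas phase. The blind forecast of 22.0 kcal/mol for the barrier in free energy (harmonic, 1 atm) above the complex of the two partners at ωB97X-D/def2-TZVP//B3LYP-D3(BJ)/def2-SVP in the gas phase turned out 0.6 kcal/mol too high, which counts as a hit. The path then ends at the product, with a reaction energy that comes to -39.9 kcal/mol in free energy (harmonic, 1 atm) between the minima at the two ends of the path at ωB97X-D/def2-TZVP//B3LYP-D3(BJ)/def2-SVP in the gas phase.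

The geometry can be followed from the finished ring back to the saddle point. The closed ring has a C3-C2 distance of 1.52 Å at the product end of the path and an O9-C7 distance of 1.35 Å. The optimised saddle structure shows a C3-C2 distance of 2.29 Å at the transition state. The forecast of 2.24 Å for C3-C2 turned out 0.05 Å too short, which counts as a hit. The same structure shows an O9-C7 distance of 2.02 Å. The forecast of 2.16 Å for O9-C7 turned out 0.14 Å too long, which counts as a hit.

On the frontier orbitals, the gap from the HOMO of partner A to the LUMO of partner B at B3LYP-D3(BJ)/def2-SVP, 4.6 eV, is smaller than the gap from the HOMO of partner B to the LUMO of partner A at B3LYP-D3(BJ)/def2-SVP, 6.2 eV. Electronic structure at the saddle point needs one definition: by bond order is meant the Wiberg bond order in the IAO basis, by charge the IAO charge, at B3LYP-D3(BJ)/def2-SVP. In these terms, partner A has given up 0.08 e of charge at the transition state, and partner B has taken up 0.08 e of charge at the transition state. The forming bonds appear as C3-C2 with a bond order of 0.29 at the transition state and O9-C7 with a bond order of 0.36. The remaining bonds of the ring framework appear as C3-N8 with a bond order of 1.42, C2-C7 with a bond order of 2.44 and N8-O9 with a bond order of 1.21. Across the whole path, along the path the bonds change in one stage, and along the path O9-C7 and C3-C2 change together. The calculation assigns the saddle point a synchronicity of 0.96 at the transition state. Progress can also be stated bond by bond: C3-C2 has made 29% of its change in bond order at the transition state, and O9-C7 has made 32% of its change in bond order. For the pair, the two forming bonds have made 30% of their change in bond order on average. The blind forecast that the transition state would be central does not hold: this is an early transition state.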